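`C[Si](C)(C)O[C@H:4]1[CH2:1][N:3](C)[C:9]1=O`

Bonds C4-C9, C1-N3, C4-C1 and N3-C9 are the four at stake in `C[Si](C)(C)O[C@H:4]1[CH2:1][N:3](C)[C:9]1=O>>C[N:3]=[C:9]=O.C[Si](C)(C)O[CH:4]=[CH2:1]`. The step drawn here, read from left to right, is a [2+2] cycloreversion of a beta-lactam to an alkene and an isocyanate.

What is the starting molecule? It holds a four-membered ring that runs C4, C1, N3, C9 and back to C4. C9 is a carbonyl carbon, double-bonded to an oxygen outside the ring and joined to N3, so the ring contains an amide. N3 bears a methyl group. C1 is a methylene carbon between N3 and C4. C4 bears one hydrogen and a trimethylsilyloxy group, and it is the one stereocentre of the molecule as drawn.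

Which bonds break? C4-C9 breaks, and C1-N3 breaks. These two lie on opposite sides of the ring, so the ring comes apart into two fragments: one holds C4 and C1, the other holds N3 and C9.

What is new in the products? C4-C1 rises to a double bond, and this is the alkene: C4 carries its hydrogen and the trimethylsilyloxy group, C1 two hydrogens, and the stereocentre is gone. N3-C9 rises to a double bond, and this is the isocyanate: C9 stands between N3 and its oxygen, with a double bond to each, and N3 carries the methyl group.

What stays as it was? The carbon-oxygen and silicon-oxygen links of the trimethylsilyloxy group and the three methyl groups on silicon appear unchanged on both sides. One molecule stands on the left, two stand on the right, and none of them carries a formal charge.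

In this class one molecule passes through the saddle point; level, geometries and harmonic frequencies: B3LYP-D3(BJ)/def2-SVP, gas phase; both barriers count from the reactant at its lowest located minimum. Zero-point energy is what a molecule's vibrations keep at absolute zero; a barrier takes in its change from starting point to saddle point. In electronic energy 57.5 kcal/mol, with zero-point energy 54.3 kcal/mol: this reaction's correction comes to -3.2 kcal/mol. 43 reactions counted for the class: a median correction of -3.3 kcal/mol, four in five between -3.5 kcal/mol and -2.5 kcal/mol. What to try on a further reaction of the class: take off 3.3 kcal/mol, allow a margin of 0.8 kcal/mol; at least four cases in five stayed inside that. 57.5 kcal/mol less 3.3 kcal/mol leaves 54.2 kcal/mol; computed: 54.3 kcal/mol; the gap, 0.1 kcal/mol, lies inside the margin.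

How often such an estimate holds was counted on some computed cases of the class; for further cases it may hold less often.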